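`c1(nc[n:7]c2c1c(=O)n([nH]2)CC)NS(=O)(c1c(Cl)c(Cl)ccc1)=O.[CH3:4][Br:6]`

The question is how high the barrier of this step lies, and how long N7-C4 and C4-Br6 are at its transition state: `c1(nc[n:7]c2c1c(=O)n([nH]2)CC)NS(=O)(c1c(Cl)c(Cl)ccc1)=O.[CH3:4][Br:6]>>n1c(NS(c2c(c(Cl)ccc2)Cl)(=O)=O)c2c(n(CC)[nH]c2[n+:7]([CH3:4])c1)=O.[Br-:6]`. The forecaster could see the structures and the bonds that change, and it could see no number of the calculation.

The drawing shows a halide displacement at carbon by a pyridine-type nitrogen.

The substrate consists of two fused rings, one six-membered and one five-membered. The six-membered ring holds two nitrogens and bears a sulfonylamino substituent that ends in a dichlorophenyl ring. The five-membered ring holds two adjacent nitrogens, one with an ethyl group and one with a hydrogen, and it also holds a carbonyl group. In bromomethane C4 carries Br6. Between the drawn sides N7-C4 forms and C4-Br6 breaks. The product is a cation in which N7 bears the methyl group and a formal positive charge, and bromide stands beside it.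

The forecaster reasoned that two neutral partners would create a cation and an anion here. It concluded that the step would be intrinsically uphill, with a late and strongly charge-separated transition state. It thought that the second ring nitrogen, the sulfonamide substituent and the carbonyl group would reduce the nucleophilicity of N7. It argued that the adjacent nitrogen-hydrogen group would push electron density into the ring, and that its proton could lean toward the departing bromide. The large polarisable substrate should further delocalise the positive charge. The forecaster judged that these gains would roughly offset the lost nucleophilicity in the barrier. For the transition state it expected C4-Br6 to be stretched beyond its normal value and N7-C4 to be longer than a normal bond to a methylated ring nitrogen.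

The source of structures and energies is OrbMol v2, a neural network potential. The scale is gas-phase electronic energy, from the isolated molecules, unless noted.

For the step as drawn, the computation shows a 32.8 kcal/mol barrier. The blind forecast of 24.0 kcal/mol for the barrier ended up 8.8 kcal/mol too low. One starting conformer lies behind the barrier.

Now the two bonds. Charges and Wiberg bond orders were taken from GFN2-xTB. The two changing bonds carry an N7-C4 bond order of 0.40 in the transition structure and a C4-Br6 bond order of 0.53.

The carbon-bromine bond of bromomethane shows a C4-Br6 separation of 1.94 Å at the start of the path. Next comes a C4-Br6 distance of 2.51 Å at the saddle point. The guess of 2.52 Å for C4-Br6 proved 0.01 Å too long.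

For the nitrogen-carbon bond, the optimised structure of the cation has N7-C4 measuring 1.47 Å at the path's product end. Set beside it stands an N7-C4 distance of 1.88 Å at the saddle. The forecast of 2.00 Å for N7-C4 ended up 0.12 Å too long. The potential approximates ωB97M-V with def2-TZVPD.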